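I start at the reactant end, where both molecules are still whole. One is `CC[CH:3]=[N+:2]=[N-:1]`. It has a chain of three reacting atoms: C3 bears the ethyl group, N2 sits in the middle with the formal positive charge, and N1 is the terminal atom with the formal negative charge. The other is `CS[CH:4]=[CH2:7]`. Here C4 bears the methylthio group and C7 is the plain methylene end.

Now the product, `CC[C@@H:3]1[N:2]=[N:1][CH2:7][C@@H:4]1SC`. I read it atom by atom. C3 is joined to C4. N1 is joined to C7. So a ring closes, and as drawn it has five members. I commit to the bookkeeping. C3-C4 forms. N1-C7 forms. C3-N2 drops to a single bond. C4-C7 drops to a single bond. The two nitrogen atoms stay linked, and N2 and N1 carry no formal charge in the product.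

That leaves me with questions. Where on the path does the transition state lie? How long are the two new bonds there? How high is the climb? Do the two new bonds change one after the other, or as a pair?

Two conventions before I walk. For every bond order below, the bond orders are of Wiberg's kind, in the IAO basis. For the energies, energies are given in electronic energy at B3LYP-D3(BJ)/def2-SVP in the gas phase, unless something else is named, and a barrier is counted from the complex of the two partners.

I walk forward to the top of the profile. The things to look at there are the two gaps that have to close, one between carbon atoms, one between nitrogen and carbon. The reacting atoms form a ring of five atoms at this place. The calculation finds that at 42% of the stretch of the path in which the bonds change the electronic energy at B3LYP-D3(BJ)/def2-SVP in the gas phase is 19.0 kcal/mol above the complex of the two partners, with C3-C4 at 2.27 Å (bond order 0.35), N1-C7 at 2.23 Å (0.34).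

This is the saddle point, so the height of the climb is settled with it. The path's own value is a 19.0 kcal/mol barrier in electronic energy above the complex of the two partners at B3LYP-D3(BJ)/def2-SVP in the gas phase. A single-point energy on the same geometry gives a 21.3 kcal/mol barrier in electronic energy above the complex of the two partners at ωB97M-V/def2-TZVP//B3LYP-D3(BJ)/def2-SVP in the gas phase.

I go on past the top, to the product end. What do I check there? The same two contacts, now as ring bonds, and the energy against the starting complex. In the computed path, at 99% of the stretch of the path in which the bonds change the electronic energy at B3LYP-D3(BJ)/def2-SVP in the gas phase is 18.8 kcal/mol below the complex of the two partners, with C3-C4 at 1.64 Å (bond order 0.93), N1-C7 at 1.61 Å (0.93).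

One question is still open, the one about sequence. I have two new bonds on two different kinds of atom, and two different ends on the alkene. On this point the answer comes from following the bond orders over the whole stretch: along the path C3-C4 and N1-C7 change together.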